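In `CC(=O)c1ccc([C:4]#[N+:3][S-:1])cc1` the ends of the three-atom chain are C4 and S1: C4 carries a benzene ring with an acetyl group on the opposite ring carbon, N3 between them bears a formal positive charge, and S1 bears a formal negative charge and has no other neighbour. In `C[C:6]#[C:8]Br` the triple bond joins C6, which carries a methyl group, to C8, which carries a bromine atom. The reaction as drawn is `CC(=O)c1ccc([C:4]#[N+:3][S-:1])cc1.C[C:6]#[C:8]Br>>CC(=O)c1ccc(-[c:4]2[n:3][s:1][c:6](C)[c:8]2Br)cc1`. As drawn, from left to right, this step is a 1,3-dipolar cycloaddition of a nitrile sulfide to an alkyne. Two bonds form, C4-C8 and S1-C6, so the carbon with the bromine becomes bonded to the carbon with the aryl group, and the carbon with the methyl group becomes bonded to sulfur. The product `CC(=O)c1ccc(-[c:4]2[n:3][s:1][c:6](C)[c:8]2Br)cc1` holds a five-membered ring in which N3 and S1 remain bonded to each other.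

The saddle point of this step and the minima on both sides were optimised at B3LYP-D3(BJ)/def2-SVP, and every other level named below is a single point on those geometries. How high is the barrier for this saddle point at each level? What reaction energy does each level give? How far does each barrier lie from the one at the geometry's own level? Unless something else is named, an energy here is an electronic energy at B3LYP-D3(BJ)/def2-SVP in the gas phase, and a barrier is counted from the separated molecules.

The starting point is a barrier in electronic energy above the separated molecules at B3LYP-D3(BJ)/def2-SVP in the gas phase that comes to 9.3 kcal/mol. Two further levels keep the functional of the geometry and replace the basis set. The first of them yields a barrier in electronic energy above the separated molecules at B3LYP-D3(BJ)/6-31G(d)//B3LYP-D3(BJ)/def2-SVP in the gas phase that comes to 9.2 kcal/mol. The second yields a barrier in electronic energy above the separated molecules at B3LYP-D3(BJ)/def2-TZVP//B3LYP-D3(BJ)/def2-SVP in the gas phase that comes to 11.2 kcal/mol. Three other functionals complete the series, each with the basis set of that last value. One of them yields a barrier in electronic energy above the separated molecules at PBE0-D3(BJ)/def2-TZVP//B3LYP-D3(BJ)/def2-SVP in the gas phase that comes to 11.2 kcal/mol. The next yields a barrier in electronic energy above the separated molecules at M06-2X/def2-TZVP//B3LYP-D3(BJ)/def2-SVP in the gas phase that comes to 15.3 kcal/mol. The last yields a barrier in electronic energy above the separated molecules at ωB97X-D/def2-TZVP//B3LYP-D3(BJ)/def2-SVP in the gas phase that comes to 15.6 kcal/mol.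

Now the reaction energies, taken in the same order of levels. The step begins with a -81.7 kcal/mol reaction energy in electronic energy between the separate, relaxed molecules of the two sides at B3LYP-D3(BJ)/def2-SVP in the gas phase. The two other basis sets give a -83.2 kcal/mol reaction energy in electronic energy between the separate, relaxed molecules of the two sides at B3LYP-D3(BJ)/6-31G(d)//B3LYP-D3(BJ)/def2-SVP in the gas phase and a -80.0 kcal/mol reaction energy in electronic energy between the separate, relaxed molecules of the two sides at B3LYP-D3(BJ)/def2-TZVP//B3LYP-D3(BJ)/def2-SVP in the gas phase. Among the other functionals, the series opens with a -91.3 kcal/mol reaction energy in electronic energy between the separate, relaxed molecules of the two sides at PBE0-D3(BJ)/def2-TZVP//B3LYP-D3(BJ)/def2-SVP in the gas phase. It continues with a -81.8 kcal/mol reaction energy in electronic energy between the separate, relaxed molecules of the two sides at M06-2X/def2-TZVP//B3LYP-D3(BJ)/def2-SVP in the gas phase. It closes with a -86.0 kcal/mol reaction energy in electronic energy between the separate, relaxed molecules of the two sides at ωB97X-D/def2-TZVP//B3LYP-D3(BJ)/def2-SVP in the gas phase.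

The last question concerns the barrier alone, measured against the geometry's own level, and the two basis sets come up again before the other functionals. For the first of them, in electronic energy in the gas phase, the change from B3LYP-D3(BJ)/def2-SVP to B3LYP-D3(BJ)/6-31G(d)//B3LYP-D3(BJ)/def2-SVP moves the barrier, counted from the separated molecules, by 0.1 kcal/mol, which counts as about the same. For the second, in electronic energy in the gas phase, the change from B3LYP-D3(BJ)/def2-SVP to B3LYP-D3(BJ)/def2-TZVP//B3LYP-D3(BJ)/def2-SVP raises the barrier, counted from the separated molecules, by 1.9 kcal/mol. Turning to the other functionals, in electronic energy in the gas phase, the change from B3LYP-D3(BJ)/def2-SVP to PBE0-D3(BJ)/def2-TZVP//B3LYP-D3(BJ)/def2-SVP raises the barrier, counted from the separated molecules, by 1.9 kcal/mol. Next, in electronic energy in the gas phase, the change from B3LYP-D3(BJ)/def2-SVP to M06-2X/def2-TZVP//B3LYP-D3(BJ)/def2-SVP raises the barrier, counted from the separated molecules, by 6.0 kcal/mol. Finally, in electronic energy in the gas phase, the change from B3LYP-D3(BJ)/def2-SVP to ωB97X-D/def2-TZVP//B3LYP-D3(BJ)/def2-SVP raises the barrier, counted from the separated molecules, by 6.3 kcal/mol.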